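How high is the barrier of this step, and does the number change with the level of theory?

Let us start from the drawings. In `[H]/[N:3]=[CH:1]\C`, C1 carries a methyl group and a hydrogen and is doubly bonded to N3, which carries one hydrogen. In `N[CH2:5][CH:8]=O`, C5 carries the amino group and is bonded to C8, the aldehyde carbon. The product `C[CH:1]([CH2:5]N)[NH:3][CH:8]=O` has C1 bonded to the methyl group, to C5 and to N3, and N3 carries a formyl group built on C8. So C1-C5 forms, N3-C8 forms, C5-C8 breaks, and C1-N3 drops to a single bond. At the saddle point, the reacting atoms C1, N3, C8 and C5 form a ring of four atoms.

The saddle point and the minima on both sides were optimised at B3LYP-D3(BJ)/def2-SVP, and every other level in this answer is a single point on those geometries. Two questions are open: how high is the barrier at the geometry's own level, and what do the other levels give for this saddle point? What follows is electronic energy at B3LYP-D3(BJ)/def2-SVP in the gas phase wherever nothing else is named, with each barrier counted from the separated molecules.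

For this saddle point the calculation finds a barrier in electronic energy above the separated molecules at B3LYP-D3(BJ)/def2-SVP in the gas phase that comes to 58.6 kcal/mol. A single point on the same structures gives a barrier in electronic energy above the separated molecules at B3LYP/def2-SVP//B3LYP-D3(BJ)/def2-SVP in the gas phase that comes to 64.2 kcal/mol. The remaining single point brings a barrier in electronic energy above the separated molecules at M06-2X/def2-TZVP//B3LYP-D3(BJ)/def2-SVP in the gas phase that comes to 62.0 kcal/mol.

How large is each shift against the geometry's own level? At B3LYP-D3(BJ)/def2-SVP, in electronic energy, the D3(BJ) dispersion term lowers the barrier, counted from the separated molecules, by 5.6 kcal/mol. Now the remaining level. Going from B3LYP-D3(BJ)/def2-SVP to M06-2X/def2-TZVP//B3LYP-D3(BJ)/def2-SVP, in electronic energy in the gas phase, raises the barrier, counted from the separated molecules, by 3.4 kcal/mol.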